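Trust only the drawing, and begin at the reactant end of the path: `C=C[C:2]#[N+:3][O-:4].CC[C:7]#[C:5]C>>C=C[c:2]1[n:3][o:4][c:7](CC)[c:5]1C`. As drawn, from left to right, this step is a 1,3-dipolar cycloaddition of a nitrile oxide to an alkyne.

Two separate molecules stand here. C2 and C5 share no bond, and O4 and C7 share none. In the nitrile oxide, C2 carries a vinyl group and is triply bonded to N3, which bears the positive charge. O4 is bonded to N3 and bears the negative charge. In the alkyne, C5 and C7 are joined by a triple bond; C5 carries a methyl group and C7 an ethyl group.

Now check the product side of the drawing. The labels settle the pairing: C2 joins C5, the carbon with the methyl group, and O4 joins C7, the carbon with the ethyl group. Two bonds form, C2-C5 and O4-C7, and they close a ring of five atoms. Three of those atoms, C2, N3 and O4, come from the nitrile oxide; the other two, C5 and C7, come from the alkyne. The vinyl, methyl and ethyl groups stay on their carbons as drawn.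

Every number from here on rests on stated terms. Here the level is B3LYP-D3(BJ)/def2-SVP in the gas phase, energies are told in electronic energy and a barrier is measured from the complex of the two partners, save where something else is named. Bond orders are Wiberg bond orders in the IAO basis and charges are IAO charges.

Where on the path does the transition state lie? The transition state lies at 23% of the stretch of the path in which the bonds change.

What do C2-C5 and O4-C7 show at that place? At 23% of the stretch of the path in which the bonds change, the electronic energy at B3LYP-D3(BJ)/def2-SVP in the gas phase is 19.1 kcal/mol above the complex of the two partners, with C2-C5 at 2.26 Å (bond order 0.26), O4-C7 at 2.34 Å (0.18).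

How high is the barrier, and does a single level deserve trust? The calculation gives a barrier of 19.1 kcal/mol in electronic energy above the complex of the two partners at B3LYP-D3(BJ)/def2-SVP in the gas phase. Beside it stands a barrier of 21.9 kcal/mol in electronic energy above the complex of the two partners at ωB97M-V/def2-TZVP//B3LYP-D3(BJ)/def2-SVP in the gas phase.

Is this transition state early or late? Judged by how far the bond changes have come at the transition state, 19% on average (under 40% early, over 60% late), the transition state is early; the per cent of the stretch says where it lies on the way, which is another measure.

The path runs in one stage.

And what has become of C2-C5 and O4-C7 on the product side of the transition state? At 99% of the stretch of the path in which the bonds change, the electronic energy at B3LYP-D3(BJ)/def2-SVP in the gas phase is 56.0 kcal/mol below the complex of the two partners, with C2-C5 at 1.49 Å (bond order 1.15), O4-C7 at 1.46 Å (1.03).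

Note that the point at 99% of that stretch is not the path's end: its energy stands 14.5 kcal/mol above the minimum at the product end of the path. The calculation reports a reaction energy of -70.5 kcal/mol in electronic energy between the minima at the two ends of the path at B3LYP-D3(BJ)/def2-SVP in the gas phase.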